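Read as drawn, `Cl[c:4]1[cH:8][cH:5][cH:3]o1` is a furan with the chlorine on C4, a ring carbon bonded to the ring oxygen and to C8. C3, the other carbon on the ring oxygen, bears a hydrogen and is bonded to C5. In `[CH2:7]=[C:9](C)C=O` the double bond joins C7, a methylene end, to C9, which bears a methyl group and the aldehyde group. Two new bonds must form between these molecules, and their ends can pair in two ways. On the ortho paths C4-C9 and C3-C7 form; on the meta paths C4-C7 and C3-C9 form. In every case C8-C5 rises to a double bond, while C4-C8, C5-C3 and C9-C7 drop to a single bond. Each pairing goes by two names, exo and endo, which gives four paths from the same two molecules. The exo ortho case is written `Cl[c:4]1o[cH:3][cH:5][cH:8]1.C[C:9](C=O)=[CH2:7]>>C[C@:9]1(C=O)[C@@:4]2(Cl)O[C@H:3]([CH:5]=[CH:8]2)[CH2:7]1`, and the endo meta case is written `Cl[c:4]1o[cH:3][cH:5][cH:8]1.C[C:9](C=O)=[CH2:7]>>C[C@:9]1(C=O)[C@@H:3]2O[C@@:4](Cl)([CH:8]=[CH:5]2)[CH2:7]1`. At each transition state the reacting atoms form a ring of six atoms.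

From these structures the forecaster reasoned that the aldehyde group would make C7 the electron-poor end of the double bond. It reasoned that the chlorine and the ring oxygen would build up electron density at C3. The forecaster expected that C3 would reach C7 first. The positive charge developing at C4 would then be stabilized by the ring oxygen and by the chlorine lone pairs. The ortho pairing should therefore lie below the meta pairing. Within each pairing the forecaster judged that the aldehyde group would gain little from contact with the furan ring. The exo form should then lie below the endo form in both pairings. The forecaster expected that the barriers would rise from the exo ortho path through the endo ortho path and the exo meta path to the endo meta path.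

Barriers are counted from the separated molecules; unless something else is named they are given in electronic energy, in the gas phase, at ωB97M-V/def2-TZVP//B3LYP-D3(BJ)/def2-SVP. The blind forecast that the barriers would rise in the order the exo ortho path, the endo ortho path, the exo meta path and the endo meta path does not hold: in rising order of the barrier in electronic energy above the separated molecules at ωB97M-V/def2-TZVP//B3LYP-D3(BJ)/def2-SVP in the gas phase: the endo ortho path, 20.0 kcal/mol, and the endo meta path, 20.8 kcal/mol, about the same; the exo meta path, 22.1 kcal/mol, and the exo ortho path, 22.6 kcal/mol, about the same.

Within the endo pair, the barrier in electronic energy above the separated molecules at ωB97M-V/def2-TZVP//B3LYP-D3(BJ)/def2-SVP in the gas phase of the endo meta path and that of the endo ortho path lie 0.8 kcal/mol apart, which counts as about the same. The endo ortho path and the endo meta path lie too close to name a winner. Between the two ortho forms, the barrier in electronic energy above the separated molecules at ωB97M-V/def2-TZVP//B3LYP-D3(BJ)/def2-SVP in the gas phase of the exo ortho path lies 2.6 kcal/mol above that of the endo ortho path. Across the two pairings, the barrier in electronic energy above the separated molecules at ωB97M-V/def2-TZVP//B3LYP-D3(BJ)/def2-SVP in the gas phase of the endo ortho path lies 2.1 kcal/mol below that of the exo meta path. The four paths span a range of 2.6 kcal/mol between the lowest and the highest value of the barrier in electronic energy above the separated molecules at ωB97M-V/def2-TZVP//B3LYP-D3(BJ)/def2-SVP in the gas phase in the series.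

For the transition states themselves, by bond order is meant the Wiberg bond order in the IAO basis, by charge the IAO charge, at B3LYP-D3(BJ)/def2-SVP. Each path can now be followed through its two new bonds. C3-C7 has covered 59% of the way to its product bond order at the transition state of the exo ortho path, and C4-C9 has covered 22% of the way to its product bond order. On its place along the path, the transition state of the exo ortho path is central. The meta counterpart pairs the atoms the other way. C4-C7 has covered 56% of the way to its product bond order at the transition state of the exo meta path, and C3-C9 has covered 27% of the way to its product bond order. Here too the position can be named: the transition state of the exo meta path is central. The endo forms repeat the two pairings. C3-C7 has covered 59% of the way to its product bond order at the transition state of the endo ortho path, and C4-C9 has covered 17% of the way to its product bond order. Placed along its path, the transition state of the endo ortho path is early. C4-C7 has covered 56% of the way to its product bond order at the transition state of the endo meta path, and C3-C9 has covered 25% of the way to its product bond order. The last of the four positions is this: the transition state of the endo meta path is central.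

The charges give a second view of the same four structures. At the chlorine-bearing carbon, in rising order of the charge on C4 at the transition state: the endo ortho path, 0.15 e, and the exo ortho path, 0.15 e, about the same; the endo meta path, 0.18 e, and the exo meta path, 0.18 e, about the same. The two atoms of the former double bond can be read path by path. They carry -0.25 e on C7 at the transition state of the exo ortho path and -0.07 e on C9. The same two atoms carry -0.25 e on C7 at the transition state of the exo meta path and -0.06 e on C9. In the endo forms they carry -0.23 e on C7 at the transition state of the endo ortho path and -0.08 e on C9. The remaining case has -0.25 e on C7 at the transition state of the endo meta path and -0.07 e on C9.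

Beyond the transition states lie the four bicyclic products. For these, in rising order of the reaction energy in electronic energy between the separate, relaxed molecules of the two sides at ωB97M-V/def2-TZVP//B3LYP-D3(BJ)/def2-SVP in the gas phase: the exo ortho path, -14.0 kcal/mol, and the exo meta path, -13.8 kcal/mol, and the endo ortho path, -13.4 kcal/mol, and the endo meta path, -13.1 kcal/mol, about the same.

The same transition states also carry a second set of barriers. The exo forms come to a 16.6 kcal/mol barrier in electronic energy above the separated molecules at B3LYP-D3(BJ)/def2-SVP in the gas phase on the exo ortho path and a 17.2 kcal/mol barrier in electronic energy above the separated molecules at B3LYP-D3(BJ)/def2-SVP in the gas phase on the exo meta path. The endo forms come to a 13.1 kcal/mol barrier in electronic energy above the separated molecules at B3LYP-D3(BJ)/def2-SVP in the gas phase on the endo ortho path and a 15.7 kcal/mol barrier in electronic energy above the separated molecules at B3LYP-D3(BJ)/def2-SVP in the gas phase on the endo meta path.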